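Two ring openings to keep straight. The methoxy member: `CO[C@H:8]1[CH2:1][C:2](c2ccccc2)=[N:3]1>>CO/[CH:8]=[N:3]\[C:2](c1ccccc1)=[CH2:1]`. The cyclopropyl member: `c1ccc([C:2]2=[N:3][C@H:8](C3CC3)[CH2:1]2)cc1>>c1ccc([C:2](/[N:3]=[CH:8]\C2CC2)=[CH2:1])cc1`. As drawn, from left to right, either reaction is a four-electron ring opening of a 1-azetine.

The single change between the two structures is the group on C8: a methoxy group, attached through its oxygen, in the methoxy member, and a cyclopropyl group, attached through a ring carbon, in the cyclopropyl member. The rest of the drawing is common to both. Each reactant is a four-membered ring holding one nitrogen and three carbons. Going round the ring: C1, C2, N3, C8, with a double bond between C2 and N3. C1 is a methylene carbon, C2 carries a phenyl group, and C8 is a stereocentre bearing one hydrogen and the varied group. C1-C8 breaks and no new bond forms, so the ring opens. The varied group therefore sits directly on an atom that loses a bond: C8 is one end of the breaking bond. As drawn, C1-C2 rises to a double bond, N3-C8 rises to a double bond, and C2-N3 drops to a single bond. Each product is an open chain: C1 is a terminal methylene, C2 keeps its phenyl group, and C8 keeps its hydrogen and the varied group.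

Either member's barrier starts from the reactant at its lowest located minimum; no structure is optimised anew for the other kind of energy: geometries and harmonic frequencies are those of B3LYP-D3(BJ)/def2-SVP; every barrier below is computed at B3LYP-D3(BJ)/def2-SVP in the gas phase; two barriers that lie 1.0 kcal/mol or less apart count as too close to call; a free energy here means 298.15 K and an ideal gas at 1 atm for every molecule. In electronic energy the calculation gives 34.5 kcal/mol for the methoxy member and 36.6 kcal/mol for the cyclopropyl member; between the two lies a gap of 2.1 kcal/mol, the methoxy member being the lower. In free energy the barrier is 33.4 kcal/mol for the methoxy member and 35.0 kcal/mol for the cyclopropyl member: the methoxy member has the lower barrier, by 1.6 kcal/mol. The change from electronic energy to free energy moves the methoxy member's barrier by -1.1 kcal/mol and the cyclopropyl member's by -1.6 kcal/mol; with its sign, as the cyclopropyl member's barrier less the methoxy member's, the gap reads +2.1 kcal/mol and then +1.6 kcal/mol: a move of 0.5 kcal/mol. Over 399 counted pairs, made of 336 reactions of this class, 1.6 kcal/mol is the median size of a barrier's move and 0.3 kcal/mol that of a gap's; eight of ten gaps move by 0.7 kcal/mol or less; counted over the 266 pairs whose gap is called in electronic energy: the same order in free energy in 251, the other order in none, too close to call in 15; this pair is one of those counted. For a further pair of this class, the gap in free energy is usually found within 0.7 kcal/mol of the gap in electronic energy; the barriers themselves move at least twice as far: 1.6 kcal/mol in the median against 0.3 kcal/mol; the 0.7 kcal/mol comes from the spread of the gaps' moves and says nothing of the error of the harmonic treatment. This pair's own move of the gap, 0.5 kcal/mol, lies within the 0.7 kcal/mol that covers eight cases of ten; the order of the two holds, with the methoxy member the lower in electronic energy as in free energy.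

How often such an estimate holds was counted on some computed cases of the class; for further cases it may hold less often.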